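Two bonds are at stake in `COC(=O)C[C@H](C)[CH:9]=[O+:2][BH-:7](C)C>>COC(=O)C[C@H](C)[CH2:9][O:2][B:7](C)C`: H7-C9 forms and B7-H7 breaks.

The step drawn here, read from left to right, is a hydride shift from boron to carbon in the Lewis adduct of a borane and a carbonyl compound.

What stands on the reacting atoms? C9 carries one hydrogen and a double bond to O2, and it is joined to a stereocentre that bears a methyl group and a methylene leading on to the ester group. B7 carries two methyl groups, H7 and the formal negative charge, while O2 carries the formal positive charge. B7 and C9 are both bonded to O2, so H7 moves between two neighbours of the same oxygen. On the product side, C9-O2 drops to a single bond, and both formal charges are gone.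

How long are the two bonds at the saddle point? The optimised structure there has H7-C9 at 1.93 Å and B7-H7 at 1.25 Å at the transition state. For comparison, the path starts with a B7-H7 distance of 1.23 Å at the reactant end of the path and ends with an H7-C9 distance of 1.10 Å at the product end of the path.

For the next question, by bond order is meant the Wiberg bond order in the IAO basis, by charge the IAO charge, at B3LYP-D3(BJ)/def2-SVP. How far has each bond come at the saddle point? The structure has a bond order of 0.10 for H7-C9 at the transition state and a bond order of 0.79 for B7-H7. In terms of progress, H7-C9 stands at 10% of its change in bond order, and B7-H7 stands at 16% of its change in bond order. On average the two forming and breaking bonds stand at 13% of their change in bond order, and the saddle point is early.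

And the bonds around O2, which the hydrogen never touches? The same structure has a bond order of 1.53 for C9-O2 at the transition state and a bond order of 0.40 for B7-O2.

Which motion carries the system across the saddle? The structure has a single imaginary frequency of 267i cm-1. Within that mode, H7-C9 makes up 97% of the stretching of the two forming and breaking bonds in the imaginary mode, and B7-H7 makes up 3% of the stretching of the two forming and breaking bonds in the imaginary mode. Does anything interrupt the way from one side to the other? Here the path runs in one stage.

Where does the charge sit as H7 sets off from boron? The hydrogen has -0.07 e on H7 at the reactant end of the path, then -0.02 e on H7 at the transition state. Its old partner has 0.09 e on B7 at the reactant end of the path, then 0.17 e on B7 at the transition state. Its new partner has 0.30 e on C9 at the reactant end of the path, then 0.31 e on C9 at the transition state.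

How high is the climb to this structure? In what comes now, unless something else is named, an energy here is an electronic energy at PBE0-D3(BJ)/def2-SVP on geometries from B3LYP-D3(BJ)/def2-SVP in the gas phase, and a barrier is counted from the reactant at its lowest located minimum. The calculation gives a 13.5 kcal/mol barrier in electronic energy above the reactant at its lowest located minimum at PBE0-D3(BJ)/def2-SVP//B3LYP-D3(BJ)/def2-SVP in the gas phase.

Where does the step end? In the calculation, it ends with a reaction energy of -46.3 kcal/mol in electronic energy between the separate, relaxed molecules of the two sides at PBE0-D3(BJ)/def2-SVP//B3LYP-D3(BJ)/def2-SVP in the gas phase.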